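`C[NH:9][C@@H:5](N)[NH:3][C:7]#N`

The ring of atoms in which the bonds change has four members at the saddle point, N9, C5, N3 and C7, in this step: `C[NH:9][C@@H:5](N)[NH:3][C:7]#N>>[H]/[N:3]=[CH:5]/N.C[NH:9][C:7]#N`. A carbon-nitrogen bond forms, two carbon-nitrogen bonds break and a carbon-nitrogen single bond becomes a double bond: this step and the other members of its class, steps that start from one molecule, taken from a public data set and computed anew, share this pattern of bonds. Of a structure only the changing bonds, and which of them have an atom in common, decide on membership; 10 non-hydrogen atoms is the largest member's size.

The one starting molecule, `C[NH:9][C@@H:5](N)[NH:3][C:7]#N`, is an open chain built around C5. This carbon is a stereocentre, drawn with one hydrogen and three nitrogens on it: N9, N3 and an amino group. N9 carries a methyl group and one hydrogen. N3 carries one hydrogen and a cyano group. The carbon of that cyano group is C7, bonded to N3 on one side and to its own nitrogen by a triple bond on the other. No atom in the drawing bears a formal charge, in the reactant or in either product.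

In this step N9-C7 forms, N3-C7 breaks and C5-N9 breaks, while C5-N3 rises to a double bond. One molecule gives two. In `C[NH:9][C:7]#N` the new bond joins C7 to N9, which now bears the methyl group, one hydrogen and the cyano carbon. In `[H]/[N:3]=[CH:5]/N` the new double bond joins N3, now with one hydrogen as its only other partner, to C5, which bears one hydrogen and the amino group.

The two barriers told here count from the minimum at the reactant end of the path; in this class one molecule passes through the saddle point; all at B3LYP-D3(BJ)/def2-SVP, geometries and harmonic frequencies too, as an ideal gas at 298.15 K and 1 atm. A free energy of activation holds more than the electronic barrier: the changes in zero-point energy and thermal enthalpy, and the entropy change times minus the temperature. -1.8 kcal/mol: that is the correction of this step, whose barrier is 57.5 kcal/mol in electronic energy and 55.7 kcal/mol in free energy. Among 156 steps of this class the correction runs from -3.6 kcal/mol to -0.6 kcal/mol in four cases of five, with -1.9 kcal/mol as its median; the step told here lies inside that range. To estimate a further step of this class, take 1.9 kcal/mol off its electronic barrier and expect to be within 1.7 kcal/mol, as for at least four in five counted steps. The rule's answer for this step is 55.6 kcal/mol, the calculated barrier 55.7 kcal/mol; they part by 0.1 kcal/mol: inside the margin.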